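`C[C:8](C)=[N+:7]([O-])[O-].C1CC([CH:2]=[O:4])C1`

Two carbons are to be joined here. One, C8, carries two methyl groups and stands in a double bond to N7, and N7 bears two oxygens drawn as anions beside its own positive charge. The other, C2, is an aldehyde carbon: its neighbours are a hydrogen, O4 through a double bond, and a ring carbon. That aldehyde group is attached to a ring of four carbons. Partner A is `C[C:8](C)=[N+:7]([O-])[O-]`, which bears N7 and C8, and partner B is `[O:4]=[CH:2]C1CCC1`, which bears C2 and O4. As drawn, the step reads `C[C:8](C)=[N+:7]([O-])[O-].C1CC([CH:2]=[O:4])C1>>C[C:8](C)([N+:7](=O)[O-])[C@H:2](C1CCC1)[O-:4]`. The step drawn here, read from left to right, is an addition of a nitronate to an aldehyde, the carbon-carbon step of the Henry reaction.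

The drawing asks for one new bond, C8-C2. C8-N7 drops to a single bond, and one N7-O bond rises to a double bond. C2-O4 drops to a single bond, and O4 ends as an anion. The drawing leaves open how these changes are shared out along the path. By bond order is meant the Wiberg bond order in the IAO basis, by charge the IAO charge, at B3LYP-D3(BJ)/ma-def2-SVP (with p functions on hydrogen). Does anything lie between the two ends? How far has the new bond come at the saddle point, and how much of each double bond is left there? Which partner hands electrons to which? How high is the barrier, and what does it cost to bend each partner into shape?

The path has a single stage. The optimised saddle point has a single imaginary frequency of 391i cm-1. Its geometry has C8-C2 measuring 1.95 Å at the transition state, against C8-C2 measuring 1.65 Å at the product end of the path. At the saddle point the calculation finds a bond order of 0.51 for C8-C2 at the transition state, with a bond order of 1.10 for C8-N7 and a bond order of 1.40 for C2-O4. C8-C2 has covered 62% of the way to its product bond order, and this is a late transition state.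

Now the direction of electron flow. Partner A has given up 0.49 e of charge at the transition state, and partner B has taken up 0.49 e of charge at the transition state. The aldehyde end of the new bond shows C2 with a charge of 0.28 e at the reactant end of the path and C2 with a charge of 0.19 e at the transition state. The other end shows C8 with a charge of 0.00 e at the reactant end of the path and C8 with a charge of 0.02 e at the transition state. The frontier orbitals bear on the same question: the gap from the HOMO of partner B to the LUMO of partner A at B3LYP-D3(BJ)/ma-def2-SVP (with p functions on hydrogen), 7.5 eV, is larger than the gap from the HOMO of partner A to the LUMO of partner B at B3LYP-D3(BJ)/ma-def2-SVP (with p functions on hydrogen), 3.8 eV.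

The energies come next. Energies are given in electronic energy at ωB97M-V/def2-TZVP//B3LYP-D3(BJ)/ma-def2-SVP (with p functions on hydrogen) in a conductor-like polarizable continuum model of dimethyl sulfoxide and a barrier is counted from the separated molecules, unless something else is named; the geometries were optimised in that medium too. For the height of the step, the calculation arrives at a 2.0 kcal/mol barrier at ωB97M-V/def2-TZVP//B3LYP-D3(BJ)/ma-def2-SVP (with p functions on hydrogen) in a conductor-like polarizable continuum model of dimethyl sulfoxide, in electronic energy, above the separated molecules. How does the continuum medium enter? Going from the gas phase to a conductor-like polarizable continuum model of dimethyl sulfoxide at B3LYP-D3(BJ)/ma-def2-SVP (with p functions on hydrogen), both on the geometries optimised in a conductor-like polarizable continuum model of dimethyl sulfoxide, in electronic energy, raises the barrier, counted from the separated molecules, by 18.1 kcal/mol. Which partner pays the greater price for its new shape? The electronic distortion energy of partner A at B3LYP-D3(BJ)/ma-def2-SVP (with p functions on hydrogen) in a conductor-like polarizable continuum model of dimethyl sulfoxide, 11.4 kcal/mol, is smaller than that of partner B, 16.3 kcal/mol. The 11.4 kcal/mol of electronic energy to distort partner A, the 16.3 kcal/mol of electronic energy to distort partner B and the electronic interaction energy of -25.7 kcal/mol between them add up to the barrier of 2.0 kcal/mol in electronic energy above the separated molecules at B3LYP-D3(BJ)/ma-def2-SVP (with p functions on hydrogen) in a conductor-like polarizable continuum model of dimethyl sulfoxide. Where does the step end? The two sides are separated by a reaction energy of -4.0 kcal/mol at ωB97M-V/def2-TZVP//B3LYP-D3(BJ)/ma-def2-SVP (with p functions on hydrogen) in a conductor-like polarizable continuum model of dimethyl sulfoxide, in electronic energy, between the separate, relaxed molecules of the two sides.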